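Start with the groups on the reacting atoms, as drawn in `C=[C:9](C)[C@H:8](O)[C:7](C)=[O:6]>>C=[C:9](C)[O:6]/[C:7](C)=[CH:8]/O`: a ketone carbon C7, a hydroxyl-bearing C8 joined to it, and an alkene carbon C9 joined to C8. The bonds that change in this step: a carbon-oxygen bond forms, a carbon-carbon bond breaks, a carbon-carbon single bond becomes a double bond and a carbon-oxygen double bond becomes a single bond; the members of its class, steps that start from one molecule, drawn from two public data sets and recomputed here, share this pattern. Of a structure only the changing bonds, and which of them have an atom in common, decide on membership; 10 non-hydrogen atoms is the largest member's size.

The reactant is a ketone with a secondary alcohol on the carbon next to the carbonyl. C7 is the carbonyl carbon, carrying a methyl group and its double bond to O6. C8 is the stereocentre, with one hydroxyl group and one hydrogen, and it links C7 to C9. C9 is the central carbon of an isopropenyl group, bearing a methyl group and a double bond to a methylene end. As drawn, the four reacting atoms make a chain, C9 to C8 to C7 to O6, with C9 and O6 at its two ends. In the same step C8-C9 breaks, C9-O6 forms, C8-C7 rises to a double bond and C7-O6 drops to a single bond. At the saddle point the reacting atoms form a ring of four atoms. The product is an enol ether: O6 now links C7 to C9 as an oxygen between two alkene carbons, and C8, no longer a stereocentre, bears the hydroxyl group and a hydrogen on its new double bond to C7. Across C8-C7 the hydroxyl group and O6 are drawn trans.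

One level throughout, B3LYP-D3(BJ)/def2-SVP, geometries and harmonic frequencies included; 298.15 K, an ideal gas at 1 atm; in this class one molecule passes through the saddle point; each barrier is taken from the minimum at the reactant end of the path. To reach a free energy of activation the electronic barrier is corrected for zero-point energy, for thermal enthalpy and, through minus the temperature times its change, for entropy. The electronic barrier of this step, 87.4 kcal/mol, becomes 84.2 kcal/mol in free energy: the correction amounts to -3.2 kcal/mol. One molecule keeps its translation and nearly all its rotation: the entropy term alone comes to -0.1 kcal/mol. Among 244 steps of this class the correction runs from -3.2 kcal/mol to -0.4 kcal/mol in four cases of five, with -1.8 kcal/mol as its median; the step told here lies at the lower end of that range. With 1.8 kcal/mol taken off, the electronic barrier met the barrier in free energy within 1.4 kcal/mol in at least four of five counted steps; the same serves for a further step of the class. Here: 85.6 kcal/mol with the median correction, 84.2 kcal/mol by the calculation: 1.4 kcal/mol apart, inside the margin.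

How often such an estimate holds was counted on some computed cases of the class; for further cases it may hold less often.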